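The bonds to be made in `c1c(c(C(=O)N[C@H]2[C@H](O)[C@H]([C@H](O)[C@@H](CO)O2)O)sc1)[C:6]#[CH:7].[N:2](C1CCCCC1)=[N+:5]=[N-:4]>>C1CCC([n:2]2[cH:7][c:6]([n:4][n:5]2)-c2ccsc2C(N[C@H]2[C@@H]([C@@H](O)[C@@H]([C@@H](CO)O2)O)O)=O)CC1` are C7-N2 and C6-N4, and none has to be broken: C7-C6, N2-N5 and N5-N4 all remain in the product, as bonds of a new ring. In the substrate, C6 and C7 are joined by a triple bond; C7 bears a hydrogen, and C6 is attached to a thiophene ring. The ring carbon next to that attachment carries an amide group, whose nitrogen bears a six-membered ring containing one oxygen atom. In the azide, N2 bears the cyclohexyl ring, N5 is the central atom with a formal positive charge, and N4 is the terminal atom with a formal negative charge. As drawn, the step is a cycloaddition of an azide to a terminal alkyne that gives the 1,4-triazole. The product contains a five-membered ring of two carbons and three nitrogens. Coordinates and energies were obtained with the neural network potential OrbMol v2. The potential was fitted to ωB97M-V with def2-TZVPD. A small network taught on similar steps at the potential's target DFT level corrected geometries and energies alike.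

For what follows, GFN2-xTB supplied charges and Wiberg bond orders. How long are the two new contacts at the saddle point? The computed structure shows a C7-N2 distance of 2.05 Å and C6-N4 at 2.27 Å in the transition state. For comparison, the calculation yields C7-N2 at 1.35 Å at the end of the path and a C6-N4 distance of 1.36 Å at the path's product end. How far has each new bond developed at the saddle point? The same structure carries a bond order of 0.29 for C7-N2 in the transition state and a bond order of 0.21 for C6-N4. What remains of the multiple bonds in the two partners? On the substrate side there is a bond order of 2.51 for C7-C6. On the azide side the computed structure has a bond order of 1.48 for N2-N5 and a bond order of 2.11 for N5-N4. Which partner gives up charge? The cyclohexyl azide has given up electron density at the transition state, and the substrate has taken up electron density at the saddle point.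

What is the barrier, and where does the step finish? Values are gas-phase electronic energy, counted from the complex of both partners. The step faces a 22.0 kcal/mol barrier. It has an energy of reaction of -72.9 kcal/mol from one end of the path to the other. One conformer and arrangement of the partners was followed, and a lower one is not ruled out.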